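Take the reaction as drawn, `CC(C)C[C:7]1=[CH:4][CH2:2][C:9](=[O:3])[C@H:5]1C>>CC(C)C/[C:7]([CH:4]=[CH2:2])=[CH:5]/C.[C-:9]#[O+:3]`: you see the carbonyl carbon C9, double-bonded to O3 and flanked by C2, a methylene, and by C5, which carries a methyl group and one hydrogen. As drawn, from left to right, this step is a cheletropic loss of carbon monoxide from a cyclic ketone to a diene. What stands on the left? One molecule, a ketone with a five-membered ring. In its ring, C4 and C7 share a double bond, C4 carries one hydrogen, and C7 carries an isobutyl group and is joined to C5. C5 is a stereocentre as drawn. And on the right? You have two molecules, an open-chain diene and carbon monoxide. Which bonds are gone? C2-C9 breaks and C5-C9 breaks, and C9 leaves with O3 as carbon monoxide, drawn with a triple bond, a formal negative charge on carbon and a formal positive charge on oxygen. Which bonds are new? No two atoms that stood apart become bonded in the drawing. C2-C4 rises to a double bond, C7-C5 rises to a double bond, and C4-C7 drops to a single bond. In the diene, C2 is a methylene end, and C5 is a double-bond carbon, no longer a stereocentre. Reaction energies are differences between the separate, relaxed molecules of the two sides; all energies are electronic energies in the gas phase; the geometries come from B3LYP-D3(BJ)/def2-SVP and stay the same at both levels. For this step the calculation gives a reaction energy of 30.8 kcal/mol at B3LYP-D3(BJ)/def2-SVP and of 26.7 kcal/mol at ωB97M-V/def2-TZVP; the shift is -4.1 kcal/mol. In this class, with 454 steps counted, the median shift is -4.6 kcal/mol and eight of ten fall between -6.5 kcal/mol and -3.4 kcal/mol; this step, one of those counted, lies inside that span. With a further step of this class in hand, the estimate of the reaction energy at ωB97M-V/def2-TZVP is the value at B3LYP-D3(BJ)/def2-SVP less 4.6 kcal/mol, give or take 1.9 kcal/mol, that span's farthest reach from its median; what the margin covers is the shift's spread among the counted steps, not the error of either level. On this step: 30.8 kcal/mol less 4.6 kcal/mol gives 26.2 kcal/mol, against 26.7 kcal/mol at ωB97M-V/def2-TZVP, 0.5 kcal/mol away, inside the margin.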